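`FC(F)[C:9](=[CH2:6])[N-:4][N+:7]#[C:2]c1ccccc1`

The two reactions differ in one group only: the substituent on C9 is difluoromethyl in one member and acetoxy in the other. The difluoromethyl member is drawn as `FC(F)[C:9](=[CH2:6])[N-:4][N+:7]#[C:2]c1ccccc1>>FC(F)[C:9]1=[N:4][N:7]=[C:2](c2ccccc2)[CH2:6]1`, and the acetoxy member as `CC(=O)O[C:9](=[CH2:6])[N-:4][N+:7]#[C:2]c1ccccc1>>CC(=O)O[C:9]1=[N:4][N:7]=[C:2](c2ccccc2)[CH2:6]1`. The phenyl ring on C2 and the open chain of reacting atoms stay unchanged between the two. In each reactant, C9 carries a double bond to the terminal methylene carbon C6 and a single bond to N4. N4 bears a formal negative charge, while N7 bears a formal positive charge and is triple-bonded to C2. The product as drawn is a five-membered ring. The new bond C2-C6 closes it, C9-C6 drops to a single bond, N4-C9 rises to a double bond, and C2-N7 goes from a triple to a double bond. The varied group therefore stands on C9, an atom shared by two of the changing bonds, N4-C9 and C9-C6. C9 is also the direct neighbour of C6, one end of the new bond.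

What does exchanging this group do to the barrier? What does the transition state look like in each member? How far has C2-C6 come, and where does each reaction end?

The energies come next: what follows is electronic energy at ωB97M-V/def2-TZVP on geometries from B3LYP-D3(BJ)/def2-SVP in the gas phase wherever nothing else is named, with each barrier counted from the reactant at its lowest located minimum. Between the two structures, going from the difluoromethyl member to the acetoxy member raises the barrier in electronic energy above the reactant at its lowest located minimum at ωB97M-V/def2-TZVP//B3LYP-D3(BJ)/def2-SVP in the gas phase by 1.4 kcal/mol, from 13.9 kcal/mol to 15.3 kcal/mol.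

The bond to examine at the saddle point is C2-C6, the ring-closing bond next to the varied position. For the progress of this bond, the bond orders are of Wiberg's kind, in the IAO basis, at B3LYP-D3(BJ)/def2-SVP. Along the path, the transition state is early in both members. For the ring-closing bond itself, the two members are about the same in the C2-C6 distance and the share of its change in bond order that C2-C6 has made, all at the transition state.

The end of the step is the remaining question: the reaction energy in electronic energy between the separate, relaxed molecules of the two sides at ωB97M-V/def2-TZVP//B3LYP-D3(BJ)/def2-SVP in the gas phase for the difluoromethyl member, -50.5 kcal/mol, and that for the acetoxy member, -49.7 kcal/mol, are about the same.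

Finally, for the barriers from the method that produced the geometries, the barrier in electronic energy above the reactant at its lowest located minimum at B3LYP-D3(BJ)/def2-SVP in the gas phase for the difluoromethyl member, 18.2 kcal/mol, is lower than that for the acetoxy member, 19.3 kcal/mol.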